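Which orientation of the addition of `C[C:8]#[N+:5][CH2-:7]` to `Fc1ccc([C:1]#[CH:2])cc1` has the lower barrier, and how far apart do the two orientations lie?

In the first molecule C8 carries the methyl group and is bonded to N5, which bears the formal positive charge; N5 is bonded in turn to C7, a methylene end with the formal negative charge. In the alkyne C1 carries the fluorophenyl ring and C2 carries a hydrogen atom, and the triple bond joins the two. C7 and C8 are the two ends that must bond to the alkyne, and either way two new bonds close a ring.

The substituted carbon at substituted carbon path is `C[C:8]#[N+:5][CH2-:7].Fc1ccc([C:1]#[CH:2])cc1>>C[C:8]1=[N:5][CH2:7][CH:2]=[C:1]1c1ccc(F)cc1`. Here C8-C1 forms and C7-C2 forms, and the product `CC1=NCC=C1c1ccc(F)cc1` has the methyl-bearing and aryl-bearing carbons as neighbours. The substituted carbon at unsubstituted carbon path is `C[C:8]#[N+:5][CH2-:7].Fc1ccc([C:1]#[CH:2])cc1>>C[C:8]1=[N:5][CH2:7][C:1](c2ccc(F)cc2)=[CH:2]1`. Here C8-C2 forms and C7-C1 forms, and the product `C[C:8]1=[N:5][CH2:7][C:1](c2ccc(F)cc2)=[CH:2]1` has the aryl-bearing C1 next to the methylene carbon C7. Each product has a five-membered ring. On both paths the triple bond between C1 and C2 drops to a double bond, as does the triple bond between C8 and N5.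

The forecaster reasoned that the charge and the highest filled orbital of the first molecule would be concentrated on C7, but was probably mistaken about the orbital, which in a simple nitrile ylide is usually taken to be largest on the nitrile carbon, here C8. It reasoned that the empty orbital of the alkyne would be largest on C2 because the aryl group on C1 would spread that orbital onto the ring. The forecaster thought that the filled orbital of the dipole meeting the empty orbital of the alkyne should control the reaction. The forecaster expected that the bond from C7 to C2 would dominate the transition state. The forecaster judged that the meeting of methyl-bearing C8 with aryl-bearing C1 would not outweigh this supposed electronic match. The forecaster expected that the substituted carbon at substituted carbon path would have a lower barrier than the substituted carbon at unsubstituted carbon path.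

Unless something else is named, an energy here is an electronic energy at ωB97M-V/def2-TZVP on geometries from B3LYP-D3(BJ)/def2-SVP in the gas phase and a barrier is counted from the separated molecules. The blind forecast that the substituted carbon at substituted carbon path would have the lower barrier does not hold: the barrier in electronic energy above the separated molecules at ωB97M-V/def2-TZVP//B3LYP-D3(BJ)/def2-SVP in the gas phase on the substituted carbon at unsubstituted carbon path, 8.1 kcal/mol, and that on the substituted carbon at substituted carbon path, 7.4 kcal/mol, are about the same.

With the barriers in hand, the shapes of the two saddle points come next. In the optimised structures, C8-C1 at the transition state of the substituted carbon at substituted carbon path, 2.49 Å, and C7-C2, 2.48 Å, are about the same. Turning to the other path, C8-C2 at the transition state of the substituted carbon at unsubstituted carbon path, 2.35 Å, is shorter than C7-C1, 2.64 Å.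

How far have the bonds come at these two saddle points? The bond orders are of Wiberg's kind, in the IAO basis, at B3LYP-D3(BJ)/def2-SVP. The transition state is early in both paths, and the two paths are about the same in the mean share of their change in bond order that the two forming bonds have made and the synchronicity, all at the transition state.

The distance between the two barriers is the next question. The barrier in electronic energy above the separated molecules at ωB97M-V/def2-TZVP//B3LYP-D3(BJ)/def2-SVP in the gas phase of the substituted carbon at substituted carbon path and that of the substituted carbon at unsubstituted carbon path lie 0.7 kcal/mol apart, which counts as about the same. The substituted carbon at substituted carbon path and the substituted carbon at unsubstituted carbon path lie too close to name a winner.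

Beyond the saddle points lie the two products, and the reaction energy in electronic energy between the separate, relaxed molecules of the two sides at ωB97M-V/def2-TZVP//B3LYP-D3(BJ)/def2-SVP in the gas phase on the substituted carbon at unsubstituted carbon path, -97.5 kcal/mol, is lower than that on the substituted carbon at substituted carbon path, -95.9 kcal/mol. With the method used for the geometries, the barrier in electronic energy above the separated molecules at B3LYP-D3(BJ)/def2-SVP in the gas phase on the substituted carbon at unsubstituted carbon path, 4.8 kcal/mol, and that on the substituted carbon at substituted carbon path, 4.5 kcal/mol, are about the same.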